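The forecaster saw the two drawn reactants, the drawn product, the list of bonds that change, and the level and medium at which the answer was wanted; it saw no energy, no length and no bond order from the calculation. The structures are `C/[N:2]=[CH:1]/C1(C)CO1` and `[CH2:4]=O`, and they combine to `C[N:2]([CH:4]=O)[CH2:1]C1(C)CO1`. Partner A is `[CH2:4]=O`, which bears C4 and H4, and partner B is `C/[N:2]=[CH:1]/C1(C)CO1`, which bears C1 and N2. Read off the drawings, the change is compact. N2-C4 forms and C1-H4 forms, while C4-H4 breaks. The double bond C1-N2 drops to a single bond. The carbon next to C1 belongs to a three-membered ring with one oxygen, and that ring is drawn unchanged on both sides. At the transition state the reacting atoms C1, N2, C4 and H4 form a ring of four atoms.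

The forecaster reasoned that a four-centre arrangement with a migrating hydrogen is intrinsically unfavourable, so that the barrier should be high despite a product expected to lie well below the reactants. It thought that two features would soften this. The lone pair on the nitrogen could begin an attack on the unhindered carbonyl carbon, and the hydrogen would then move as a hydride toward a carbon that was expected to grow positive. The forecaster mistakenly judged the small oxygen ring, which is in fact bonded directly to C1, to be remote from the orbitals involved, and it expected no great effect from it. The barrier should therefore fall between that of a simple nucleophilic addition and that of a purely forbidden four-centre process. For the geometry, the forecaster pictured the nitrogen attack as advanced with the new bond still long, and it expected the hydrogen to be roughly midway in its transfer. The forecaster argued that the energy released would pull the transition state toward the reactants, but that the need to build the new bond to nitrogen before the hydride could move would keep it in the middle. Its guess for the position was central.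

The geometry of the optimised saddle point comes next, beginning with the bond to nitrogen. The calculation finds N2-C4 measuring 1.84 Å at the transition state, against N2-C4 measuring 1.37 Å at the product end of the path. On this distance, the blind forecast of 1.62 Å for N2-C4 at the transition state was 0.22 Å too short. The bond that gives up the hydrogen starts with C4-H4 measuring 1.12 Å at the reactant end of the path, and the saddle point has C4-H4 measuring 1.31 Å at the transition state. The forecast of 1.38 Å for C4-H4 was 0.07 Å too long, which counts as a hit. The third side of the ring shows C1-H4 measuring 1.49 Å.

How far the bonds have changed is a matter of bond orders, and by bond order is meant the Wiberg bond order in the IAO basis, by charge the IAO charge, at B3LYP-D3(BJ)/def2-SVP. The saddle point carries an N2-C4 bond order of 0.49 at the transition state, a C4-H4 bond order of 0.51 and a C1-H4 bond order of 0.32. The former double bond keeps a C1-N2 bond order of 1.24. In the computed picture along the path the bonds change in one stage, and the three forming and breaking bonds have made 39% of their change in bond order on average at the transition state. As to where the saddle point lies on the path, the blind forecast that the transition state would be central does not hold: this is an early transition state.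

The energies remain, and what follows is electronic energy at ωB97M-V/def2-TZVP on geometries from B3LYP-D3(BJ)/def2-SVP in the gas phase wherever nothing else is named, with each barrier counted from the complex of the two partners. Between the two ends the calculation gives a reaction energy of -38.1 kcal/mol in electronic energy between the minima at the two ends of the path at ωB97M-V/def2-TZVP//B3LYP-D3(BJ)/def2-SVP in the gas phase. For the climb itself, the barrier in electronic energy above the complex of the two partners in the gas phase, always with the saddle point and the minima on both sides as optimised at B3LYP-D3(BJ)/def2-SVP, comes to 48.8 kcal/mol at B3LYP-D3(BJ)/def2-SVP, 49.6 kcal/mol at M06-2X/def2-TZVP and 50.3 kcal/mol at ωB97M-V/def2-TZVP. Against the last of these values, the blind forecast of 37.0 kcal/mol for the barrier in electronic energy above the complex of the two partners at ωB97M-V/def2-TZVP//B3LYP-D3(BJ)/def2-SVP in the gas phase was 13.3 kcal/mol too low.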